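The bonds to be made and broken stand in the labelled reaction `[H]/N=[C:7](/C)[N:2](N)[CH2:1][OH:3]>>N[N:2]=[CH2:1].[H]/N=[C:7](/C)[OH:3]`: C7-O3 forms, N2-C7 and C1-O3 break, and C1-N2 rises to a double bond. Steps of two public data sets, computed anew, with the same pattern of forming, breaking and order-changing bonds between the same elements make up its class. The reactant is a single neutral, open-chain molecule with no ring as drawn. N2 has three neighbours: C7, C1 and an amino nitrogen that carries two hydrogens. C7 is the carbon of an amidine unit: besides N2 it bears a methyl group and a double bond to an imine nitrogen, and that nitrogen carries one hydrogen. C1 is a methylene carbon between N2 and the hydroxyl oxygen O3, which carries one hydrogen of its own. Along the chain, O3 stands two bonds from N2 and three bonds from C7. At the saddle point the reacting atoms C1, N2, C7 and O3 form a ring of four atoms. The methyl group, the imine nitrogen and the amino nitrogen stand outside that ring, and none of their bonds is among those that change. No bond to hydrogen is made or broken in this step: the hydroxyl hydrogen remains on O3, and the two hydrogens of C1 remain on C1. The step gives two neutral, open-chain molecules. One is the hydrazone of formaldehyde, in which the new double bond joins C1 and N2, and N2 now bears only C1 and the amino nitrogen. In the other, the new bond puts the hydroxyl group on C7, which now bears the methyl group, the imine nitrogen and O3. On geometries from B3LYP-D3(BJ)/def2-SVP throughout: electronic energies in the gas phase, with barriers from the minimum at the reactant end of the path. This step's barrier reads 76.0 kcal/mol at M06-2X/def2-TZVP and 73.0 kcal/mol at ωB97M-V/def2-TZVP, a move by -3.0 kcal/mol. Among the 143 steps of its class computed alike the median move is -3.2 kcal/mol; between -3.8 kcal/mol and -2.0 kcal/mol lie eight of ten: this step lies inside that span. A next step of this class computed alike: its barrier at M06-2X/def2-TZVP plus the class's median, give or take 1.2 kcal/mol, is what to expect at ωB97M-V/def2-TZVP: it held in eight of ten or more of these steps. On this step itself 76.0 kcal/mol with the median added gives 72.8 kcal/mol, 0.2 kcal/mol from the 73.0 kcal/mol at ωB97M-V/def2-TZVP: within that allowance; with nothing added the two barriers lie 3.0 kcal/mol apart; this step is itself among the 143 steps counted.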